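`O=[N+]([O-])c1cccc([N:4]=[N+:2]=[N-:3])c1.COC(=O)[C:9]#[N:5]`

The bonds to be made are N4-C9 and N3-N5, in the step `O=[N+]([O-])c1cccc([N:4]=[N+:2]=[N-:3])c1.COC(=O)[C:9]#[N:5]>>COC(=O)[c:9]1[n:4](-c2cccc([N+](=O)[O-])c2)[n:2][n:3][n:5]1`. The step drawn here, read from left to right, is a 1,3-dipolar cycloaddition of an organic azide to a cyano group.

The left side holds two molecules. The azide `[N-:3]=[N+:2]=[N:4]c1cccc([N+](=O)[O-])c1` is a benzene ring bearing a nitro group and, meta to it, a chain of three nitrogens. N4 is the chain atom attached to the ring, N2 is the central atom with the formal plus charge, and N3 is the terminal atom with the formal minus charge. The second molecule, `COC(=O)[C:9]#[N:5]`, is methyl cyanoformate: a cyano group, with C9 triple-bonded to N5, whose carbon bears a methyl ester group. The right side holds one molecule, `COC(=O)[c:9]1[n:5][n:3][n:2][n:4]1-c1cccc([N+](=O)[O-])c1`, a tetrazole: a five-membered ring of one carbon and four nitrogens. The new bond N4-C9 joins the ring-bound nitrogen of the azide to the cyano carbon, and the new bond N3-N5 joins the terminal azide nitrogen to the cyano nitrogen. The drawing shows no atoms parting company: what is gone is the triple bond C9-N5 and the double bond N2-N4, and each of these atom pairs now stands linked within the tetrazole ring. The formal charges on N2 and N3 are absent from the product as drawn. The two substituents stand on neighbouring ring atoms, C9 and N4.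

Both reaction energies are differences between the separate, relaxed molecules of the two sides, product side less reactant side; geometries, harmonic frequencies and energies are all computed at B3LYP-D3(BJ)/def2-SVP in the gas phase; throughout this class two molecules become one; 298.15 K, every species an ideal gas at 1 atm; the entropy term means minus the temperature times the entropy of the product side less that of the reactant side, so lost entropy shows as a plus. A correction of +17.2 kcal/mol leads from this step's reaction energy of -31.3 kcal/mol in electronic energy to -14.1 kcal/mol in free energy. One molecule is left where two moved and turned freely, their lost motion now vibration: the entropy term alone comes to +14.5 kcal/mol; the rest of the correction, +2.7 kcal/mol, is zero-point energy and thermal enthalpy. Over 30,148 computed steps of every class in which two molecules become one (up to 28 non-hydrogen atoms), the median of the corrections is +18.1 kcal/mol and four in five fall between +16.0 kcal/mol and +19.8 kcal/mol; for a step whose class is not counted, that gives the rule by the count of molecules: electronic reaction energy plus 18.1 kcal/mol, margin 2.1 kcal/mol. The margin is too narrow for some kinds of joining, though, whose correction is only about 15 kcal/mol. Counting this class alone, 31 steps give a median correction of +17.5 kcal/mol, four in five between +16.9 kcal/mol and +18.2 kcal/mol; this step lies inside that range. With the class known, add 17.5 kcal/mol to a further step's electronic reaction energy to get the one in free energy, with a margin of 0.7 kcal/mol (that range's widest reach from the median: at least four in five of the counted corrections are inside that margin); the margins told here describe the correction's spread, not the reaction energy's accuracy. On this step, by the count of molecules alone, -31.3 kcal/mol plus 18.1 kcal/mol gives -13.2 kcal/mol, which lies 0.9 kcal/mol from the computed -14.1 kcal/mol: inside the count's margin of 2.1 kcal/mol. With the class's median instead, -31.3 kcal/mol plus 17.5 kcal/mol makes -13.8 kcal/mol, 0.3 kcal/mol away from the computed -14.1 kcal/mol, inside the class's margin of 0.7 kcal/mol; of the two the class's rule lands nearer.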